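Groups first, as drawn in `Cl[C:7]1=[CH:3]C[CH:5]=[CH:9]1.Fc1cccc([CH:2]=[O:1])c1>>Fc1cccc([C@H:2]2[C@@H:3]3C[C@@H:5]([CH:9]=[C:7]3Cl)[O:1]2)c1`. Chlorine sits on C7, the ring carbon bonded to C3 and to C9. C3 and C5 each carry one hydrogen and are both joined to the ring's methylene carbon. C3 is doubly bonded to C7, and C5 is doubly bonded to C9. On the other molecule, C2 carries one hydrogen and a fluorophenyl ring, with the fluorine meta to C2, and C2 is doubly bonded to O1.

Reading across the arrow, two bonds form, C3-C2 and C5-O1. C7-C9 rises to a double bond. C3-C7 drops to a single bond, C9-C5 drops to a single bond, and C2-O1 drops to a single bond. The chlorine stays on C7.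

The step drawn here, read from left to right, is a hetero-Diels-Alder reaction of a diene with a heterodienophile.

The saddle point of this step is endo, and there the reacting atoms form a ring of six atoms. It and the minima on both sides were optimised at B3LYP-D3(BJ)/def2-SVP in the gas phase, and every other level here is a single point on those geometries. How high is the barrier at each level? What reaction energy does each level give? How far does each barrier sit from the one at the optimisation level?

Unless something else is named, barriers are counted from the separated molecules and given in electronic energy, in the gas phase, at B3LYP-D3(BJ)/def2-SVP.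

The optimisation level itself yields a barrier of 14.6 kcal/mol in electronic energy above the separated molecules at B3LYP-D3(BJ)/def2-SVP in the gas phase. Three of the single points keep the basis set of the optimisation. The first of them gives a barrier of 24.9 kcal/mol in electronic energy above the separated molecules at B3LYP/def2-SVP//B3LYP-D3(BJ)/def2-SVP in the gas phase. Next comes a barrier of 11.3 kcal/mol in electronic energy above the separated molecules at PBE0-D3(BJ)/def2-SVP//B3LYP-D3(BJ)/def2-SVP in the gas phase. The third brings a barrier of 17.2 kcal/mol in electronic energy above the separated molecules at ωB97X-D/def2-SVP//B3LYP-D3(BJ)/def2-SVP in the gas phase. The fourth single point, on a different basis set, gives a barrier of 19.0 kcal/mol in electronic energy above the separated molecules at M06-2X/def2-TZVP//B3LYP-D3(BJ)/def2-SVP in the gas phase.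

Now the two ends of the path, product against reactants. The optimisation level yields a reaction energy that comes to -8.4 kcal/mol in electronic energy between the separate, relaxed molecules of the two sides at B3LYP-D3(BJ)/def2-SVP in the gas phase. The single points, in the same order, start with a reaction energy that comes to 1.2 kcal/mol in electronic energy between the separate, relaxed molecules of the two sides at B3LYP/def2-SVP//B3LYP-D3(BJ)/def2-SVP in the gas phase. Next comes a reaction energy that comes to -16.9 kcal/mol in electronic energy between the separate, relaxed molecules of the two sides at PBE0-D3(BJ)/def2-SVP//B3LYP-D3(BJ)/def2-SVP in the gas phase. The third brings a reaction energy that comes to -13.3 kcal/mol in electronic energy between the separate, relaxed molecules of the two sides at ωB97X-D/def2-SVP//B3LYP-D3(BJ)/def2-SVP in the gas phase. The fourth single point gives a reaction energy that comes to -9.6 kcal/mol in electronic energy between the separate, relaxed molecules of the two sides at M06-2X/def2-TZVP//B3LYP-D3(BJ)/def2-SVP in the gas phase.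

What does the dispersion term do to the barrier at the optimisation level?

At B3LYP-D3(BJ)/def2-SVP, in electronic energy, the D3(BJ) dispersion term lowers the barrier, counted from the separated molecules, by 10.3 kcal/mol.

On to the shifts, with the levels in the order used above. For the second of the single points, set against B3LYP-D3(BJ)/def2-SVP, PBE0-D3(BJ)/def2-SVP//B3LYP-D3(BJ)/def2-SVP lowers the barrier, counted from the separated molecules, by 3.3 kcal/mol; both barriers are in electronic energy in the gas phase. For the third, set against B3LYP-D3(BJ)/def2-SVP, ωB97X-D/def2-SVP//B3LYP-D3(BJ)/def2-SVP raises the barrier, counted from the separated molecules, by 2.6 kcal/mol; both barriers are in electronic energy in the gas phase. Last comes the single point on its own basis set: set against B3LYP-D3(BJ)/def2-SVP, M06-2X/def2-TZVP//B3LYP-D3(BJ)/def2-SVP raises the barrier, counted from the separated molecules, by 4.4 kcal/mol; both barriers are in electronic energy in the gas phase.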